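Bonds to make and break, by label, in `C[C:9](C)=[CH2:6].[H]/N=[C:8](\C)[O:5]C>>[H]/N=[C:8](\C)[C:9](C)(C)[CH2:6][O:5]C`. A carbon-carbon bond forms, a carbon-oxygen bond forms, a carbon-oxygen bond breaks and a carbon-carbon double bond becomes a single bond: this step and the other members of its class, steps that start from two molecules, taken from a public data set and computed anew, share this pattern of bonds. The class takes in which changing bonds share an atom and leaves out all else in a structure; in size the members go up to 10 non-hydrogen atoms.

C8-C9 and O5-C6 are the two bonds that form, C8-O5 breaks, and C9-C6 drops to a single bond. The first molecule is isobutene. Its double bond is C9-C6: C6 is the methylene end, with two hydrogens, and C9 is the alkene carbon bearing two methyl groups. The second molecule is methyl acetimidate. Its C8 has three neighbours: a nitrogen joined by a double bond and carrying one hydrogen, a methyl group, and O5. O5 is the oxygen of the methoxy group, so it is bonded to C8 on one side and to that group's methyl carbon on the other. At the saddle point the reacting atoms C8, C9, C6 and O5 form a ring of four atoms. In the product, C9 is a carbon with four carbon neighbours: its two methyl groups, C8 and C6. C6 is now a methylene bearing the methoxy oxygen O5, and C8 now bears C9 in the place of O5.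

On geometries from B3LYP-D3(BJ)/def2-SVP throughout: electronic energies in the gas phase, with barriers from the separated molecules. This step's barrier reads 74.3 kcal/mol at B3LYP/def2-SVP and 65.9 kcal/mol at B3LYP-D3(BJ)/def2-SVP, a move by -8.4 kcal/mol. For that change the class's median is -6.4 kcal/mol over 179 steps computed alike; eight of ten lie between -8.1 kcal/mol and -5.2 kcal/mol; this step lies under the lower end of that span. For a next step computed alike expect the barrier at B3LYP-D3(BJ)/def2-SVP within 1.7 kcal/mol of its barrier at B3LYP/def2-SVP plus the class's median: of the steps counted, eight of ten or more bear that out. Taken as it is, this step's barrier at B3LYP/def2-SVP misses the one at B3LYP-D3(BJ)/def2-SVP by 8.4 kcal/mol; with the median added the sum reads 67.9 kcal/mol and misses by 2.0 kcal/mol: outside the allowance. This step is one of the 179 steps counted.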